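`O=[N+]([O-])c1ccc([C:9]#[N+:6][CH2-:5])cc1.c1csc([C:2]#[CH:4])c1`

Start with the ring of five atoms in which the bonds change, C9, N6, C5, C4 and C2, and trace it for yourself in the reaction: `O=[N+]([O-])c1ccc([C:9]#[N+:6][CH2-:5])cc1.c1csc([C:2]#[CH:4])c1>>O=[N+]([O-])c1ccc([C:9]2=[N:6][CH2:5][CH:4]=[C:2]2c2cccs2)cc1`. The step drawn here, read from left to right, is a 1,3-dipolar cycloaddition of a nitrile ylide to an alkyne.

Take the partners one at a time. In `[CH2-:5][N+:6]#[C:9]c1ccc([N+](=O)[O-])cc1` you have a chain of three atoms: C9 is bonded to the para-nitrophenyl ring and joined by a triple bond to N6, which carries a formal positive charge; N6 is joined by a single bond to C5, a methylene end that carries a formal negative charge. In `[CH:4]#[C:2]c1cccs1` you have a chain of two: C2 bears the thiophene ring, and C4 is the terminal carbon, with one hydrogen, joined to C2 by a triple bond.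

Now look at `O=[N+]([O-])c1ccc([C:9]2=[N:6][CH2:5][CH:4]=[C:2]2c2cccs2)cc1`. Two bonds form: C9-C2 and C5-C4. You can walk round the new ring yourself: C9, N6, C5, C4, C2, and back to C9. It carries the para-nitrophenyl ring on C9 and the thiophene ring on C2. C9-N6 is drawn double there, and C2-C4 is drawn double as well; each is drawn triple on the left.

The drawing shows you where the bonds go; it leaves open how the path gets there. Two conventions for what comes. What follows is electronic energy at B3LYP-D3(BJ)/def2-SVP in the gas phase wherever nothing else is named, with each barrier counted from the complex of the two partners. By bond order is meant the Wiberg bond order in the IAO basis.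

Follow the path now from the reactant end. Where does the transition state lie? In the calculation, the transition state is reached at 19% of the stretch of the path in which the bonds change. Read the pairs C9 with C2 and C5 with C4 on the computed path: 19% of the way along the stretch of the path in which the bonds change the electronic energy at B3LYP-D3(BJ)/def2-SVP in the gas phase lies 12.7 kcal/mol above the complex of the two partners; C9-C2 measures 2.79 Å (bond order 0.09), C5-C4 measures 2.28 Å (0.28). For the climb, the calculation finds a barrier of 12.7 kcal/mol in electronic energy above the complex of the two partners at B3LYP-D3(BJ)/def2-SVP in the gas phase. Beside that stands a barrier of 16.1 kcal/mol in electronic energy above the complex of the two partners at ωB97M-V/def2-TZVP//B3LYP-D3(BJ)/def2-SVP in the gas phase. The path runs in one stage.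

How far have the two forming bonds come at the transition state? At the transition state the two forming bonds stand, on average, at 18% of their change in bond order; under 40% counts as early and over 60% as late, so it is early; the per cent of the stretch measures something else, the place on the way.

Do they change together, or one after the other? Along the path C9-C2 lags behind C5-C4. In figures, C5-C4 reaches half of its change at 31% of the stretch of the path in which the bonds change, and C9-C2 reaches half of its change at 71% of that stretch.

Turn once more to C9 and C2, and to C5 and C4: 50% of the way along the stretch of the path in which the bonds change the electronic energy at B3LYP-D3(BJ)/def2-SVP in the gas phase lies 7.3 kcal/mol below the complex of the two partners; C9-C2 measures 2.53 Å (bond order 0.28), C5-C4 measures 1.72 Å (0.85). At 50% of that stretch the path is not yet at its end: the energy there lies 73.1 kcal/mol above the minimum at the product end of the path. The calculation gives a reaction energy in electronic energy between the minima at the two ends of the path at B3LYP-D3(BJ)/def2-SVP in the gas phase that comes to -80.4 kcal/mol. B3LYP-D3(BJ)/def2-SVP puts this step's reaction energy too high: on the same geometries ωB97M-V/def2-TZVP gives -89.9 kcal/mol.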